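A diene and an alkyne: the forecaster thought at once of a ring closure in which both new bonds are made in the same transition state. I want to follow that thought, then check it item by item.

I start with what is drawn. The whole step is `CO/[CH:3]=[CH:9]/[CH:5]=[CH:7]/C.N#C[C:4]#[CH:8]>>CO[C@@H:3]1[CH:9]=[CH:5][C@H:7](C)[CH:8]=[C:4]1C#N`. Partner A is `C/[CH:7]=[CH:5]/[CH:9]=[CH:3]/OC`, which bears C3, C5, C7 and C9, and partner B is `[CH:8]#[C:4]C#N`, which bears C4 and C8. C3 carries a methoxy group. C7 carries a methyl group. C4 carries the cyano group, and C8 carries only a hydrogen. C7-C8 forms and C3-C4 forms. That gives a six-membered ring in the product `CO[C@@H]1C=C[C@H](C)C=C1C#N`.

Now the reasoning from the structures alone. The forecaster reasoned that the methoxy and methyl groups would push electron density into the diene. It reasoned that the cyano group would pull density out of the triple bond. Such a pairing should bring the barrier below that of a pairing with no such groups. The forecaster argued that the methoxy group would be the stronger donor and would put the largest orbital weight on the far end, C7. On the alkyne it expected the largest accepting weight on the unsubstituted end, C8. The contact between C7 and C8 should then be the strongest, and that bond was expected to be the shorter of the two at the transition state. The bond between the two substituted carbons, C3 and C4, was expected to trail. The forecaster also judged that the reaction would release a great deal of energy. From that it inferred that the transition state would lie toward the reactants, with long forming bonds.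

I commit to geometry before energy. In the optimised saddle point the reacting atoms form a ring of six atoms, and I find C7-C8 measuring 2.05 Å at the transition state. The forecast of 2.15 Å for C7-C8 came out 0.10 Å too long, which counts as a hit. The other closing contact comes next, with C3-C4 measuring 2.64 Å. For this distance, the forecast of 2.50 Å for C3-C4 came out 0.14 Å too short, which counts as a hit. At the far end of the path the same two bonds settle: the calculation has C7-C8 measuring 1.50 Å at the product end of the path and C3-C4 measuring 1.52 Å.

How far have the bonds come? A convention is needed here: by bond order is meant the Wiberg bond order in the IAO basis, by charge the IAO charge, at B3LYP-D3(BJ)/def2-SVP. With that fixed, C7-C8 stands at 41% of its change in bond order at the transition state, and C3-C4 stands at 14% of its change in bond order. One more figure covers both: on average the two forming bonds stand at 28% of their change in bond order. On the position of the saddle point, the blind forecast that the transition state would be early holds: this is an early transition state.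

I also ask where the electrons have gone. Computed at the saddle point, partner A has given up 0.24 e of charge at the transition state.

Energy is what remains. I fix the convention once: unless something else is named, an energy here is an electronic energy at ωB97M-V/def2-TZVP on geometries from B3LYP-D3(BJ)/def2-SVP in the gas phase, and a barrier is counted from the separated molecules. The overall step comes out as a reaction energy in electronic energy between the separate, relaxed molecules of the two sides at ωB97M-V/def2-TZVP//B3LYP-D3(BJ)/def2-SVP in the gas phase that comes to -61.5 kcal/mol. The choice between the methods compared here matters little for the climb, and a second functional returns a 16.8 kcal/mol barrier in electronic energy above the separated molecules at ωB97X-D/def2-TZVP//B3LYP-D3(BJ)/def2-SVP in the gas phase. The reference value is a 16.7 kcal/mol barrier in electronic energy above the separated molecules at ωB97M-V/def2-TZVP//B3LYP-D3(BJ)/def2-SVP in the gas phase. Against that number, the blind forecast of 17.0 kcal/mol for the barrier in electronic energy above the separated molecules at ωB97M-V/def2-TZVP//B3LYP-D3(BJ)/def2-SVP in the gas phase came out 0.3 kcal/mol too high, which counts as a hit.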